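State which bonds change in `C[CH2:3][O:9][O:4][N:6]=[O:2]>>C[CH2:3]/[O+:2]=[N:6]\[O:4][O-:9]`, how high the barrier stands and where along the path the transition state lies.

As drawn, C3 is a methylene carbon that carries a methyl group and sits on O9 in the reactant. O9 is joined to O4, O4 to N6, and N6 carries O2 through a double bond. On the product side C3 sits on O2, which bears a formal positive charge and keeps its double bond to N6, while O9 bears a formal negative charge at the end of the chain. So C3-O2 forms and C3-O9 breaks, and the ethyl group moves from one end of the chain to the other.

The forecaster pictured O2 attacking C3 while O9 departs. The forecaster judged that O2 could not reach C3 from directly behind the breaking bond. It reasoned that C3 would take on considerable cation-like character before O2 could bond to it. It expected C3-O9 to stretch and weaken well ahead of the formation of C3-O2. The forecaster reasoned that the charge separation in the product should put it well above the neutral reactant. It concluded that the transition state should resemble the product and lie late. The forecaster reasoned that a weak peroxide on the leaving side and a polarizable nitroso group on the arriving side should make the transfer feasible but costly. It expected one saddle point with no intermediate plateau on the way.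

Now the path itself. For all energies that come, barriers are counted from the minimum at the reactant end of the path; unless something else is named they are given in electronic energy, in the gas phase, at B3LYP-D3(BJ)/def2-SVP. For the bonds, the bond orders are of Wiberg's kind, in the IAO basis and the charges are IAO charges.

Taking C3-O2 and C3-O9 in the calculation, at 1% of the stretch of the path in which the bonds change the electronic energy at B3LYP-D3(BJ)/def2-SVP in the gas phase is 15.5 kcal/mol above the minimum at the reactant end of the path, with C3-O2 at 2.43 Å (bond order 0.03), C3-O9 at 1.58 Å (0.87).

Where does the transition state lie? The transition state lies at 64% of the stretch of the path in which the bonds change. The blind forecast that the transition state would be late does not hold: judged by how far the bond changes have come, the transition state is central.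

At this transition state the calculation finds a barrier in electronic energy above the minimum at the reactant end of the path at B3LYP-D3(BJ)/def2-SVP in the gas phase that comes to 59.6 kcal/mol. Beside it stands a barrier in electronic energy above the minimum at the reactant end of the path at ωB97M-V/def2-TZVP//B3LYP-D3(BJ)/def2-SVP in the gas phase that comes to 64.4 kcal/mol. On the height of the climb, the blind forecast of 42.0 kcal/mol for the barrier in electronic energy above the minimum at the reactant end of the path at B3LYP-D3(BJ)/def2-SVP in the gas phase was 17.6 kcal/mol too low.

Do C3-O9 and C3-O2 change together or one after the other? C3-O9 reaches half of its change at 50% of the stretch of the path in which the bonds change, and C3-O2 reaches half of its change at 66% of that stretch. The blind forecast that C3-O9 would change before C3-O2 along the path has the numbers leaning in its favour: they put C3-O9 ahead, though not by enough on every measure for a firm call.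

Reading C3-O2 and C3-O9 once more, at 73% of the stretch of the path in which the bonds change the electronic energy at B3LYP-D3(BJ)/def2-SVP in the gas phase is 58.2 kcal/mol above the minimum at the reactant end of the path, with C3-O2 at 1.90 Å (bond order 0.52), C3-O9 at 2.30 Å (0.21).

The point at 73% of that stretch is not the path's end: its energy stands 16.8 kcal/mol above the minimum at the product end of the path. The step as a whole has a 41.4 kcal/mol reaction energy in electronic energy between the minima at the two ends of the path at B3LYP-D3(BJ)/def2-SVP in the gas phase. The blind forecast that the path would run in one stage holds: the path runs in one stage.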